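How far is the barrier of the step `[H]/N=[C:4](\[O:7]C)[CH:2]=[CH2:5]>>C[O:7][CH2:5][CH:2]=[C:4]=N` corrected, and what margin do I keep on a further step of its class?

At the saddle point the reacting atoms C2, C4, O7 and C5 form a ring of four atoms, and every bond that changes lies in that ring. A class here gathers steps in which the same bonds change; in this step a carbon-oxygen bond forms, a carbon-oxygen bond breaks, a carbon-carbon single bond becomes a double bond and a carbon-carbon double bond becomes a single bond; its fellow members are steps that start from one molecule, from two public data sets, recomputed here. Of a structure only the changing bonds, and which of them have an atom in common, decide on membership; 10 non-hydrogen atoms is the largest member's size.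

Now let us read the step from the drawing. The reactant is a single open-chain molecule with C4 at its centre. C4 bears three groups: a nitrogen joined by a double bond and carrying one hydrogen, the oxygen O7 with its methyl group, and a vinyl group attached through C2. Within that vinyl group, C2 carries one hydrogen and is double bonded to C5, a methylene end. C5-O7 forms, a new bond from that methylene end to the oxygen, and C4-O7 breaks in the same step. C2-C5 drops to a single bond, and C4-C2 rises to a double bond. The product is a ketenimine: C4 now bears two double bonds, one to C2 and one to the nitrogen, while C5 now bears the methoxy oxygen O7, two hydrogens and C2.

The two barriers are taken from the minimum at the reactant end of the path; one level serves throughout, B3LYP-D3(BJ)/def2-SVP in the gas phase, for geometries and harmonic frequencies too; in this class one molecule passes through the saddle point. At absolute zero the vibrations still hold energy, the zero-point energy; its change up to the saddle point corrects the electronic barrier. A correction of -3.2 kcal/mol leads from this step's barrier of 71.4 kcal/mol in electronic energy to 68.2 kcal/mol with zero-point energy. Counted over 284 of the class's steps, the correction has a median of -2.5 kcal/mol; the middle four fifths reach from -3.2 kcal/mol to -1.6 kcal/mol; the step told here lies at the lower end of that range. For a further step of the class: its electronic barrier less 2.5 kcal/mol, margin 0.9 kcal/mol: enough in at least four of five counted steps. For this step the median correction gives 68.9 kcal/mol, the computed barrier 68.2 kcal/mol: a gap of 0.7 kcal/mol, inside the margin.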